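Look at what is drawn: `O1c2c(cc(c(c2Cl)Cl)C(c2ccco2)=O)C[C@@H]1[C:1](=O)[O-:3].C=C[CH2:7][Br:9]>>[C@H]1(Oc2c(cc(C(=O)c3occc3)c(c2Cl)Cl)C1)[C:1](=O)[O:3][CH2:7]C=C.[Br-:9]`. On the left you see a carboxylate: O3 and a second oxygen sit on C1, and C1 stands on a ring carbon that also bears the ring oxygen. In the allyl bromide, C7 is a methylene carbon that carries Br9 and stands next to the vinyl group. Which bonds have to change? O3-C7 forms and C7-Br9 breaks, and bromide leaves as an anion.

As drawn, the step is a displacement of halide from an alkyl halide by a carboxylate.

What would you expect from these structures alone? The forecaster reasoned that the new carbon-oxygen bond should be stronger than the lost carbon-bromine bond, and that this should favour a somewhat early transition state. The vinyl group next to C7 was expected to lower the barrier. What might push the other way? The forecaster thought that the delocalized carboxylate would be a weaker nucleophile than an alkoxide, and that this would raise the barrier a little. It reasoned that C7-Br9 should be stretched at the transition state, and that O3-C7 should stay above a normal single bond.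

Now take the reactant side, where the allyl bromide has C7-Br9 at 1.98 Å at the reactant end of the path. At the transition state the computed structure has lengths of 2.08 Å for O3-C7 and 2.48 Å for C7-Br9 in the transition state. On the forming bond, the guess of 2.08 Å for O3-C7 came out right to the printed digit. The guess of 2.35 Å for C7-Br9 came out 0.13 Å too short. The product side has O3-C7 at 1.46 Å at the path's product end.

How far have these bonds changed at the saddle point? Bond orders (Wiberg) and charges were taken from GFN2-xTB. The computation returns a bond order of 0.25 for O3-C7 at the transition state and a bond order of 0.49 for C7-Br9. On the carboxylate side you find a bond order of 1.40 for C1-O3. And which partner gives electrons? The substrate has given up charge at the transition state, and the allyl bromide has taken up charge at the transition state.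

So how high is the climb? Behind both geometries and energies stands OrbMol v2, which is a neural network potential. Barriers count from the complex of both partners, in gas-phase free energy (1 atm, 298 K, low modes treated after Grimme), unless noted. The calculation gives a barrier of 14.6 kcal/mol. The blind forecast of 12.0 kcal/mol for the barrier was 2.6 kcal/mol too low. The path started from one starting conformer. The potential approximates ωB97M-V/def2-TZVPD.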